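The bond to be made in `C[C:7](=[O:6])[N-:3][N+:9]#[C:8]c1cc(F)cc(F)c1>>C[c:7]1[o:6][c:8](-c2cc(F)cc(F)c2)[n:9][n:3]1` is C8-O6, between the carbonyl oxygen O6 and the carbon C8 of the nitrile imine unit. The step drawn here, read from left to right, is a ring closure of an N-acyl nitrile imine to a 1,3,4-oxadiazole. No bond is broken outright in the drawing. In the reactant, the carbonyl carbon C7 carries a methyl group and O6 and is joined to N3. N3 bears the formal negative charge and is bonded to N9, which bears the formal positive charge. N9 is joined to C8 by a triple bond, and C8 carries a phenyl ring with fluorine at both positions meta to C8. The product is an uncharged five-membered ring with the atoms in the sequence O6, C7, N3, N9, C8, closed by C8-O6. C7-O6 drops to a single bond, and N3-C7 rises to a double bond. C8-N9 is drawn as a triple bond in the reactant and as a double bond of the ring in the product. Barriers are heights above the reactant at its lowest located minimum; no structure was relaxed in a solvent model: each such model acts on the gas-phase geometries as they are; all barriers rest on electronic energies from B3LYP-D3(BJ)/def2-SVP. This step's barrier is 5.9 kcal/mol in the gas phase and 7.2 kcal/mol in a conductor-like polarizable continuum model of acetonitrile; that makes a shift of +1.3 kcal/mol. Across the 134 steps counted in this class, the shifts centre on a median of +1.5 kcal/mol, with eight of ten inside +0.6 kcal/mol to +1.9 kcal/mol; this step belongs to those counted and lies within that span. Where a further step of this class comes in, the barrier in the conductor-like model of acetonitrile is estimated as the one in the gas phase plus 1.5 kcal/mol, plus or minus 0.9 kcal/mol, the farthest that the span runs from its median; the margin takes up the spread of the shift: how near a continuum model comes to a real solvent is another matter; at 0.9 kcal/mol the margin is over half of the median's 1.5 kcal/mol: the rule says which way the barrier shifts rather than how far. Carried out on this step, the rule gives 5.9 kcal/mol plus 1.5 kcal/mol, that is 7.4 kcal/mol, beside 7.2 kcal/mol computed in the conductor-like model of acetonitrile; the gap, 0.2 kcal/mol, lies inside the margin; without the 1.5 kcal/mol of the rule the gap is 1.3 kcal/mol.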